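Start with what sits on the reacting atoms. In `CC(=O)c1cccc([C:1]#[N+:6][S-:4])c1`, C1 carries the aryl ring, which has an acetyl group meta to the point of attachment, and C1 is triple-bonded to N6. N6 has the formal plus charge and S4 the formal minus charge, and S4 is bonded to N6 alone. The atoms that must pick up new partners are C1 and S4, the two ends of that three-atom chain. In `CO[CH:2]=[CH2:5]`, the reacting atoms are the two carbons of the double bond. C2 carries the methoxy group and one hydrogen, and C5 carries two hydrogens. The acetyl group changes no bond on either path, and the methoxy group stays on C2 throughout.

The fork comes down to which alkene carbon meets which end of the chain. On the substituted carbon at sulfur path, C1-C5 forms and S4-C2 forms, and the reaction reads `CC(=O)c1cccc([C:1]#[N+:6][S-:4])c1.CO[CH:2]=[CH2:5]>>CO[C@H:2]1[S:4][N:6]=[C:1](c2cccc(C(C)=O)c2)[CH2:5]1`. The methoxy-bearing carbon ends up bonded to sulfur. On the substituted carbon at carbon path, C1-C2 forms and S4-C5 forms, and the reaction reads `CC(=O)c1cccc([C:1]#[N+:6][S-:4])c1.CO[CH:2]=[CH2:5]>>CO[C@H:2]1[C:1](c2cccc(C(C)=O)c2)=[N:6][S:4][CH2:5]1`. Here the methoxy-bearing carbon ends up bonded to the carbon that carries the aryl ring. On both paths C1-N6 drops to a double bond and the carbon-carbon double bond drops to a single bond. The products, `CO[C@@H]1CC(c2cccc(C(C)=O)c2)=NS1` and `CO[C@@H]1CSN=C1c1cccc(C(C)=O)c1`, are isomers, each a five-membered ring with sulfur next to nitrogen.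

That leaves three things to settle. What does the transition state of each path look like? How high is each barrier? How do the two ring products compare in energy?

Take the substituted carbon at sulfur path. The optimised structure has C1-C5 at 2.24 Å and S4-C2 at 3.03 Å at the transition state of the substituted carbon at sulfur path. These are distances between atoms that share no bond in the starting molecules. On the bonding side, bond orders are Wiberg bond orders in the IAO basis, at B3LYP-D3(BJ)/def2-SVP. C1-C5 stands at 29% of its change in bond order at the transition state of the substituted carbon at sulfur path, and S4-C2 stands at 17% of its change in bond order.

Now the same questions for the substituted carbon at carbon path. Its optimised structure has C1-C2 at 2.20 Å and S4-C5 at 2.66 Å at the transition state of the substituted carbon at carbon path. C1-C2 stands at 34% of its change in bond order, and S4-C5 stands at 31% of its change in bond order.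

Anyone planning this ring closure will want the heights next, and both paths start from the same pair of molecules. The ground rules for the energies come here: barriers are counted from the separated molecules; unless something else is named they are given in electronic energy, in the gas phase, at ωB97M-V/def2-TZVP//B3LYP-D3(BJ)/def2-SVP. Setting the two paths side by side, going from the substituted carbon at sulfur path to the substituted carbon at carbon path raises the barrier in electronic energy above the separated molecules at ωB97M-V/def2-TZVP//B3LYP-D3(BJ)/def2-SVP in the gas phase by 3.6 kcal/mol, from 8.7 kcal/mol to 12.3 kcal/mol. As for the two orientations, the substituted carbon at sulfur path is favoured over the substituted carbon at carbon path, of the paths computed.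

Where do the two transition states sit on the way from starting molecules to ring? The transition state is early in both paths.

And the products themselves? Both rings hold the same atoms, and they differ in whether the methoxy-bearing carbon is tied to sulfur or to C1. For these two rings, the reaction energy in electronic energy between the separate, relaxed molecules of the two sides at ωB97M-V/def2-TZVP//B3LYP-D3(BJ)/def2-SVP in the gas phase on the substituted carbon at sulfur path, -51.8 kcal/mol, is lower than that on the substituted carbon at carbon path, -48.6 kcal/mol.

The remaining look goes to the method that produced the geometries: the barrier in electronic energy above the separated molecules at B3LYP-D3(BJ)/def2-SVP in the gas phase on the substituted carbon at sulfur path, 3.3 kcal/mol, is lower than that on the substituted carbon at carbon path, 7.1 kcal/mol.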